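In `Cl[C:3]#[N+:9][O-:2].CC[C:4](C(C)(C)C)=[O:6]>>CC[C@:4]1(C(C)(C)C)[O:2][N:9]=[C:3](Cl)[O:6]1`, C3 of the left-hand partner carries a chlorine atom and is triple-bonded to N9. N9 bears a formal positive charge and is joined to O2, which bears a formal negative charge. In the other partner, the carbonyl carbon C4 carries an ethyl group and a tert-butyl group and is double-bonded to O6. Two bonds form, C3-O6 and O2-C4, and O6-C4 drops to a single bond. C3-N9 is drawn triple on the left of the arrow and double on the right. The product holds a ring of five atoms, C4, O2, N9, C3 and O6, with the chlorine atom still on C3 and both alkyl groups still on C4. The step drawn here, read from left to right, is a 1,3-dipolar cycloaddition of a nitrile oxide to a carbonyl group.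

How high is the barrier of this step? The saddle point is one structure, yet the answer depends on two choices: the kind of energy quoted and the zero from which it is counted. Which number belongs to which choice? To start, unless the sentence names something else, read every energy as electronic energy at ωB97M-V/def2-TZVP on geometries from B3LYP-D3(BJ)/def2-SVP in the gas phase and every barrier as measured from the separated molecules. On this convention the saddle point carries a barrier that comes to 8.1 kcal/mol above the separated molecules, in electronic energy at ωB97M-V/def2-TZVP//B3LYP-D3(BJ)/def2-SVP in the gas phase.

The kinds of energy come next. With the zero-point energy included, the step has a barrier that comes to 9.2 kcal/mol above the separated molecules, in electronic energy with zero-point energy at ωB97M-V/def2-TZVP//B3LYP-D3(BJ)/def2-SVP in the gas phase. Enthalpy is the next kind, and here the step has a barrier that comes to 8.1 kcal/mol above the separated molecules, in enthalpy at ωB97M-V/def2-TZVP//B3LYP-D3(BJ)/def2-SVP in the gas phase. In free energy, the harmonic treatment gives the step a barrier that comes to 23.5 kcal/mol above the separated molecules, in free energy (harmonic, 1 atm) at ωB97M-V/def2-TZVP//B3LYP-D3(BJ)/def2-SVP in the gas phase. Grimme's treatment of the low modes leaves the step with a barrier that comes to 22.4 kcal/mol above the separated molecules, in free energy (low modes after Grimme, 1 atm) at ωB97M-V/def2-TZVP//B3LYP-D3(BJ)/def2-SVP in the gas phase. The standard state for dissolved species is the reference concentration at which each species is counted, in place of the reference pressure used for gases. With that change of standard state, the harmonic free energy yields a barrier that comes to 21.6 kcal/mol above the separated molecules, in free energy (harmonic, 1 M) at ωB97M-V/def2-TZVP//B3LYP-D3(BJ)/def2-SVP in the gas phase. The low-mode treatment at the same standard state yields a barrier that comes to 20.6 kcal/mol above the separated molecules, in free energy (low modes after Grimme, 1 M) at ωB97M-V/def2-TZVP//B3LYP-D3(BJ)/def2-SVP in the gas phase.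

All of these numbers start from the separated molecules. From where else can the count begin? The two partners also form a complex, a minimum at the reactant end of the path, and this minimum is a starting point of its own. Counted from it, the saddle point carries a barrier that comes to 15.0 kcal/mol above the complex of the two partners, in electronic energy at ωB97M-V/def2-TZVP//B3LYP-D3(BJ)/def2-SVP in the gas phase. With the zero-point energy included, the same starting point gives a barrier that comes to 15.2 kcal/mol above the complex of the two partners, in electronic energy with zero-point energy at ωB97M-V/def2-TZVP//B3LYP-D3(BJ)/def2-SVP in the gas phase. Enthalpy from this zero gives a barrier that comes to 13.9 kcal/mol above the complex of the two partners, in enthalpy at ωB97M-V/def2-TZVP//B3LYP-D3(BJ)/def2-SVP in the gas phase. In free energy the complex serves as the zero for a barrier that comes to 18.3 kcal/mol above the complex of the two partners, in free energy (harmonic, 1 atm) at ωB97M-V/def2-TZVP//B3LYP-D3(BJ)/def2-SVP in the gas phase. Grimme's low-mode treatment gives a barrier that comes to 17.0 kcal/mol above the complex of the two partners, in free energy (low modes after Grimme, 1 atm) at ωB97M-V/def2-TZVP//B3LYP-D3(BJ)/def2-SVP in the gas phase. How far apart do the two zeros lie? Counted from the complex of the two partners the barrier in electronic energy at B3LYP-D3(BJ)/def2-SVP in the gas phase is 8.8 kcal/mol higher than counted from the separated molecules. The depth of the complex is no sharp number here: in a double-zeta basis close partners borrow each other's basis functions, and that lowers both the complex and the transition state by a few kcal/mol against the separated molecules.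

Where does the step lead? The path ends in the ring product `CC[C@]1(C(C)(C)C)ON=C(Cl)O1`. The ring closure has a reaction energy that comes to -32.3 kcal/mol between the minima at the two ends of the path, in electronic energy at B3LYP-D3(BJ)/def2-SVP in the gas phase. The path has a reaction energy that comes to -42.5 kcal/mol between the minima at the two ends of the path, in electronic energy at ωB97M-V/def2-TZVP//B3LYP-D3(BJ)/def2-SVP in the gas phase.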